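`C/[N:1]=[N+:4](\C)[N-:5]C(=O)C(F)(F)F.[CH:7]#[CH:3]>>C[N:1]1[N:4](C)[N:5](C(=O)C(F)(F)F)[CH:3]=[CH:7]1`

`C/[N:1]=[N+:4](\C)[N-:5]C1CCC1.[CH:7]#[CH:3]>>C[N:1]1[N:4](C)[N:5](C2CCC2)[CH:3]=[CH:7]1`

The two reactions shown share their class: either one, taken from left to right as drawn, is a 1,3-dipolar cycloaddition of an azimine to an alkyne.

The single change between the two structures is the group on N5: the trifluoroacetyl member carries a trifluoroacetyl group there, the cyclobutyl member a cyclobutyl ring. Left-hand side of both reactions: two separate molecules. One is the azimine, an open chain of N1, N4 and N5, with a methyl group on N1 and another on N4, N1-N4 drawn as a double bond, a formal plus on N4 and a formal minus on N5. The other is the alkyne, with C7-C3 drawn as a triple bond and one hydrogen on each carbon. Right-hand side: one molecule, a ring of five atoms, N1, N4, N5, C3 and C7, with no formal charges. Same bond changes in both members: N1-C7 forms and N5-C3 forms. N1-N4 drops to a single bond. C7-C3 drops to a double bond. The changed group sits directly on N5, an atom whose bonds change. On the left N5 is bonded to N4 and the group; on the right, to N4, C3 and the group. The atom attached to N5 is the carbonyl carbon in the trifluoroacetyl member and a ring carbon in the cyclobutyl member.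

The four reaction energies are electronic energies, computed for the gas phase; a difference of 1.0 kcal/mol or less is too close to call; above that, the lower reaction energy is the more negative or less positive one; the same structures, those optimised at B3LYP-D3(BJ)/def2-SVP, are used at both levels; right-hand side less left-hand side, taken between the separate, relaxed molecules of the two sides: that is either member's reaction energy. The trifluoroacetyl member's reaction energy at B3LYP-D3(BJ)/def2-SVP amounts to -64.6 kcal/mol, the cyclobutyl member's to -56.3 kcal/mol; the difference comes to 8.3 kcal/mol, and the lower value belongs to the trifluoroacetyl member. At B3LYP-D3(BJ)/def2-TZVP the reaction energy of the trifluoroacetyl member is -55.1 kcal/mol and that of the cyclobutyl member -48.1 kcal/mol; the difference comes to 7.0 kcal/mol, and the lower value belongs to the trifluoroacetyl member. Subtracting the trifluoroacetyl member's reaction energy from the cyclobutyl member's gives the energy of a formal exchange: the cyclobutyl member's reaction forwards, the trifluoroacetyl member's backwards. As the level changes, the trifluoroacetyl member's reaction energy shifts by +9.5 kcal/mol, the cyclobutyl member's by +8.2 kcal/mol; that takes the difference from +8.3 kcal/mol to +7.0 kcal/mol: a change of 1.3 kcal/mol. For 590 counted pairs from 390 reactions of the class, one reaction energy shifts by 9.5 kcal/mol and a pair's difference by 1.1 kcal/mol (median sizes); in eight pairs out of ten the difference changes by 1.8 kcal/mol at most; ranking is possible at B3LYP-D3(BJ)/def2-SVP for 463 pairs: at B3LYP-D3(BJ)/def2-TZVP the ranking comes out the same in 425, opposite in none, too close to call in 38; this pair was itself counted for the class. Given a further pair from this class, the difference at B3LYP-D3(BJ)/def2-TZVP can be put equal to the one at B3LYP-D3(BJ)/def2-SVP, a rule that is off by 1.8 kcal/mol or less eight times out of ten; the lower member stays the lower in 425 of 463 pairs that can be ranked; for a single reaction energy the median shift is 9.5 kcal/mol: at least twice a difference's 1.1 kcal/mol; agreement between the two settings is counted; the accuracy of either level is a separate matter. The rule, applied to this pair, misses by 1.3 kcal/mol, within the 1.8 kcal/mol allowed; at B3LYP-D3(BJ)/def2-SVP as at B3LYP-D3(BJ)/def2-TZVP, the lower reaction energy belongs to the trifluoroacetyl member.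

How often such an estimate holds was counted on some computed cases of the class; for further cases it may hold less often.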